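`C=[CH:9][N:3]=[C:8]=O`

Bonds to deal with here: C8-H9 has to be made and C9-H9 has to be broken, in `C=[CH:9][N:3]=[C:8]=O>>C=[C:9]=[N:3][CH:8]=O`. The steps of its class are taken from two public data sets and computed anew: those in which the same pattern of bonds between the same elements forms, breaks and changes in order.

The left side is vinyl isocyanate, one small neutral molecule, with no formal charges and no ring as drawn. Reading along the chain: a methylene end is double-bonded to C9; C9 carries H9 and is singly bonded to N3; N3 is double-bonded to C8; C8 is double-bonded to the terminal oxygen. Of the three heavy reacting atoms, C9 alone carries a hydrogen. N3 has two neighbours, C9 and C8, and C8 has two neighbours, N3 and the oxygen, with a double bond to each.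

One molecule goes in and one isomer comes out: nothing is added or lost. H9 has to get from C9 to C8. Those two carbons are not bonded to each other, and N3 stands between them, which makes this a hydrogen shift across nitrogen. At the saddle point the reacting atoms form a ring of four atoms: C9, N3, C8 and H9.

In the chain itself, C9-N3 rises to a double bond and N3-C8 drops to a single bond. The methylene double bond and the carbon-oxygen double bond are drawn the same on both sides. In the product, C8 is a formyl carbon bearing the former H9, the oxygen and N3, and C9 carries two double bonds, one to the methylene end and one to N3, with no hydrogen left: a ketenimine with a formyl group on N3.

Gas phase, electronic energies, barriers from the minimum at the reactant end of the path; the geometries come from B3LYP-D3(BJ)/def2-SVP. Between B3LYP/def2-SVP and B3LYP-D3(BJ)/def2-SVP this step's barrier moves by -0.2 kcal/mol: from 85.6 kcal/mol to 85.4 kcal/mol. Among the 44 steps of its class computed alike the median move is -0.2 kcal/mol; between -0.9 kcal/mol and 0.0 kcal/mol lie eight of ten: this step lies inside that span. The class's median move, -0.2 kcal/mol, is small: what counts on a next step of this class computed alike is the allowance: the barrier at B3LYP/def2-SVP with the median added came within 0.7 kcal/mol of the barrier at B3LYP-D3(BJ)/def2-SVP in eight of ten or more of these steps. For this step too the sum came within the allowance: 85.4 kcal/mol, 0.0 kcal/mol from its barrier at B3LYP-D3(BJ)/def2-SVP; without the median added the miss is 0.2 kcal/mol; this step is itself among the 44 steps counted.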